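How far along its path does the saddle point of this step lie, and does that go with the other steps of its class?

Look at what sits on the reacting atoms as the reaction is drawn: `[BH3-:3][NH3+:5].c1ccc(/[CH:7]=[N:1]/c2ncco2)cc1>>[BH2:3][NH2:5].c1ccc([CH2:7][NH:1]c2ncco2)cc1`. The first molecule has two heavy atoms, boron B3 and nitrogen N5, joined to each other. B3 carries three hydrogens, one of them named H3, and a formal negative charge. N5 carries three hydrogens, one of them named H5, and a formal positive charge. Neither atom bears any other group. The second molecule has a carbon-nitrogen double bond, C7-N1. C7 bears one hydrogen and an unsubstituted phenyl ring. N1 bears no hydrogen, and its one substituent is an oxazole ring. That ring has five atoms: three carbons, one nitrogen and one oxygen. It is joined to N1 through the ring carbon that stands between the ring nitrogen and the ring oxygen, so both of those ring atoms lie next to the atom that binds N1. The two remaining ring carbons carry one hydrogen each.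

The step drawn here, read from left to right, is a transfer of two hydrogens from an amine borane to an imine.

Now follow the atoms from left to right. H3 leaves boron and ends on carbon: B3-H3 breaks and H3-C7 forms. H5 leaves nitrogen and ends on the imine nitrogen: H5-N5 breaks and H5-N1 forms. That makes two bonds that form and two that break, and each of the four runs to H3 or H5. C7-N1 drops to a single bond. In the product on the right, C7 holds two hydrogens, the phenyl ring and N1, while N1 holds the former H5, the oxazole ring and C7. In the other product B3 and N5 are still bonded to each other, each with two hydrogens and with no formal charge as drawn. The phenyl ring and the oxazole ring appear unchanged on both sides of the arrow, and so do the two hydrogens that stay on B3 and the two that stay on N5. The question, then, is how far those four bonds have come at the saddle point.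

Energies are electronic, at B3LYP-D3(BJ)/def2-SVP in the gas phase, counted from the complex of the two partners; how far a bond has come means the share made of its change in Wiberg bond order between the path's two ends. 15.4 kcal/mol is the barrier, -23.9 kcal/mol the reaction energy. The saddle point has H5-N1 at 1.47 Å (bond order 0.28), H3-C7 at 1.40 Å (bond order 0.43), H5-N5 at 1.15 Å (bond order 0.61) and B3-H3 at 1.39 Å (bond order 0.49). The 36 steps of its class, computed alike, have a median of 38% for how far the four forming and breaking bonds have come at the saddle point, and eight of ten lie between 36% and 41%; here it is 40% on the mean: this step lies at the upper edge of that span. Cut in two at their median reaction energy, -19.1 kcal/mol, these steps part so: the more downhill half has its saddle points at a median of 38%, the other half at 38%: in this class the two halves do not part clearly; this step is of the more downhill half. Over 87 classes computed alike the classes' saddle points lie at a median of 27% in the most downhill third of the classes, by their median reaction energies (-107.9 kcal/mol to -31.5 kcal/mol), of 39% in the middle third and of 51% in the third at the uphill end (-9.5 kcal/mol to +39.7 kcal/mol); this step's class, at -19.1 kcal/mol, stands in the middle third; for related steps textbooks know this direction, the more downhill the earlier the saddle point, as the Hammond postulate.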